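Look at what sits on the reacting atoms in `CO[C:3](C(=[OH+])[C:4](C(C)(C)C)=[CH2:6])=[CH2:5]>>CO[C+:3]1C(O)=[C:4](C(C)(C)C)[CH2:6][CH2:5]1`: a methoxy group on C3, a tert-butyl group on C4, and two hydrogens on each of the methylene ends, C5 and C6. The step drawn here, read from left to right, is a Nazarov cyclisation.

What is the molecule on the left? It is a cation built on an open chain of five carbons, running from C5 through C3, an unlabelled central carbon and C4 to C6. The central carbon bears the oxygen, drawn with a double bond to that carbon, with one hydrogen, and with the formal positive charge. On either side of it stand C3 and C4, and each of these carries a double bond out to its own methylene end: C3 to C5, and C4 to C6. The methoxy oxygen links C3 to a methyl group, and the tert-butyl group joins C4 through a carbon that holds three methyl groups.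

Which bonds change? One bond forms: C5-C6 closes between the two methylene ends. C5-C3 drops to a single bond, and C4-C6 drops to a single bond.

And what is new in the product? It has a five-membered carbon ring, made up of C3, C5, C6, C4 and the central carbon. A new double bond joins the central carbon to C4, and the oxygen on the central carbon is now a hydroxyl group. Where has the formal positive charge gone? It now stands on C3, the ring carbon that bears the methoxy group.

Electronic energies in the gas phase, barriers from the reactant at its lowest located minimum; both levels on geometries from B3LYP-D3(BJ)/def2-SVP. From B3LYP/def2-SVP to B3LYP-D3(BJ)/def2-SVP this step's barrier goes from 12.3 kcal/mol to 11.8 kcal/mol: by -0.5 kcal/mol. Of its class 130 steps are computed alike: for them that move has a median of -1.5 kcal/mol, and eight of ten lie between -2.3 kcal/mol and -0.6 kcal/mol: this step lies over the upper end of that span. A next step of this class computed alike: its barrier at B3LYP/def2-SVP plus the class's median, give or take 0.9 kcal/mol, is what to expect at B3LYP-D3(BJ)/def2-SVP: it held in eight of ten or more of these steps. For this step the sum did not come within the allowance: 10.8 kcal/mol, 1.0 kcal/mol from its barrier at B3LYP-D3(BJ)/def2-SVP; with nothing added the two barriers lie 0.5 kcal/mol apart; this step is itself among the 130 steps counted.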